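To get from left to right in `O=[N+]([O-])c1cc[c:4](-[c:6]2[n:5][o:8][c:2](=O)[o:1]2)s1>>O=[C:2]=[O:8].O=[N+]([O-])c1cc[c:4]([N:5]=[C:6]=[O:1])s1`, C4-N5 has to form, and C4-C6, N5-O8 and C2-O1 have to break. On the left, C6 carries the sulfur ring through C4, and the five-membered ring runs C6, N5, O8, C2, O1, with a carbonyl oxygen on C2. C4 is bonded to sulfur, and the carbon on the other side of that sulfur bears the nitro group. On the right, C4 is bonded to N5, C6 stands between N5 and O1, and C2 has left with O8 as carbon dioxide. C6-O1 rises to a double bond, and O8-C2 rises to a double bond. So the sulfur ring moves from carbon to nitrogen, and the five-membered ring comes apart.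

The step drawn here, read from left to right, is a loss of carbon dioxide from a dioxazolone to an isocyanate (the Lossen type).

How high is the saddle point between the two sides? How far does that height depend on the level of theory? And how much energy separates the two ends?

The saddle point and the minima on both sides were optimised at B3LYP-D3(BJ)/def2-SVP in the gas phase, and every other level here is a single point on those structures. For the numbers that come, unless something else is named, an energy here is an electronic energy at B3LYP-D3(BJ)/def2-SVP in the gas phase, and a barrier is counted from the reactant at its lowest located minimum.

A paper hands me one barrier at one level. Here I can look at the shifts ahead of the barriers, one level at a time. In electronic energy in the gas phase, the change from B3LYP-D3(BJ)/def2-SVP to B3LYP/def2-SVP//B3LYP-D3(BJ)/def2-SVP moves the barrier, counted from the reactant at its lowest located minimum, by 0.3 kcal/mol, which counts as about the same. Staying with the same basis set, in electronic energy in the gas phase, the change from B3LYP-D3(BJ)/def2-SVP to PBE0-D3(BJ)/def2-SVP//B3LYP-D3(BJ)/def2-SVP raises the barrier, counted from the reactant at its lowest located minimum, by 7.6 kcal/mol. With another functional and another basis set as well, in electronic energy in the gas phase, the change from B3LYP-D3(BJ)/def2-SVP to M06-2X/6-311+G(d,p)//B3LYP-D3(BJ)/def2-SVP raises the barrier, counted from the reactant at its lowest located minimum, by 4.3 kcal/mol.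

Now the height of the saddle point itself. The optimisation level returns a 41.5 kcal/mol barrier in electronic energy above the reactant at its lowest located minimum at B3LYP-D3(BJ)/def2-SVP in the gas phase. From the first single point comes a 41.8 kcal/mol barrier in electronic energy above the reactant at its lowest located minimum at B3LYP/def2-SVP//B3LYP-D3(BJ)/def2-SVP in the gas phase. Next stands a 49.0 kcal/mol barrier in electronic energy above the reactant at its lowest located minimum at PBE0-D3(BJ)/def2-SVP//B3LYP-D3(BJ)/def2-SVP in the gas phase. The list closes with a 45.8 kcal/mol barrier in electronic energy above the reactant at its lowest located minimum at M06-2X/6-311+G(d,p)//B3LYP-D3(BJ)/def2-SVP in the gas phase.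

That leaves the two ends. Once the ring has opened, carbon dioxide and the isocyanate stand apart as two molecules, and I want the energy between them and the starting ring. The optimisation level returns a reaction energy in electronic energy between the separate, relaxed molecules of the two sides at B3LYP-D3(BJ)/def2-SVP in the gas phase that comes to -42.6 kcal/mol. From the first single point comes a reaction energy in electronic energy between the separate, relaxed molecules of the two sides at B3LYP/def2-SVP//B3LYP-D3(BJ)/def2-SVP in the gas phase that comes to -46.1 kcal/mol. Next stands a reaction energy in electronic energy between the separate, relaxed molecules of the two sides at PBE0-D3(BJ)/def2-SVP//B3LYP-D3(BJ)/def2-SVP in the gas phase that comes to -37.3 kcal/mol. The list closes with a reaction energy in electronic energy between the separate, relaxed molecules of the two sides at M06-2X/6-311+G(d,p)//B3LYP-D3(BJ)/def2-SVP in the gas phase that comes to -42.8 kcal/mol.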